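`C/[CH:3]=[CH:2]/[CH:7]=[CH:9]/C#N.N#C[C:5]#[CH:1]>>C[C@H:3]1[CH:2]=[CH:7][C@@H:9](C#N)[CH:1]=[C:5]1C#N`

`CO/[CH:9]=[CH:7]/[CH:2]=[CH:3]/C.N#C[C:5]#[CH:1]>>CO[C@@H:9]1[CH:7]=[CH:2][C@H:3](C)[C:5](C#N)=[CH:1]1`

One class holds both reactions shown: taken from left to right as drawn, either one is a Diels-Alder reaction with an alkyne as the dienophile.

The cyano member and the methoxy member share one alkyne, whose carbons C5 and C1 are triply bonded and whose C5 carries a cyano group, and both hold a four-carbon chain C3, C2, C7, C9 with a methyl group on C3 and double bonds at C3-C2 and C7-C9. This chain and this alkyne make up the left-hand side of each reaction as two separate molecules. The right-hand side of each is one molecule with a ring of six carbon atoms. The new bonds, present on the right-hand side and absent on the left, are C3-C5 and C9-C1, the two that close the ring. Of the bonds already there, C3-C2 and C7-C9 each drop to a single bond, C2-C7 rises to a double bond, and C5-C1 drops to a double bond. The one group that is changed stands on C9: a cyano group in the cyano member, a methoxy group, bound through its oxygen, in the methoxy member. On each side it sits directly on C9, an atom whose bonds change: on the left at the end of the chain, on the right on a ring carbon bonded to C7 and C1.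

Reaction energies are ranked with their signs, the more negative being the lower, and not ranked at 1.0 kcal/mol or less apart; one definition serves both members: right-hand side less left-hand side, taken between the separate, relaxed molecules of the two sides; the reaction energies compared are electronic ones, from the single level B3LYP-D3(BJ)/def2-SVP; the four numbers rest on the structures optimised in the gas phase.

The cyano member's reaction energy in the gas phase amounts to -56.6 kcal/mol, the methoxy member's to -59.1 kcal/mol: a difference of 2.5 kcal/mol, and the methoxy member lies lower.

In a conductor-like polarizable continuum model of acetonitrile the reaction energy of the cyano member is -55.5 kcal/mol and that of the methoxy member -58.1 kcal/mol; the two differ by 2.6 kcal/mol, with the methoxy member the lower.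

The difference, the methoxy member's reaction energy less the cyano member's, is itself a reaction energy: that of a formal exchange, the methoxy member's reaction run forwards and the cyano member's run backwards.

Between the gas phase and the conductor-like model of acetonitrile the shifts in reaction energy are +1.1 kcal/mol for the cyano member, +1.0 kcal/mol for the methoxy member: the difference goes from -2.5 kcal/mol to -2.6 kcal/mol, a change of 0.1 kcal/mol.

The count for this class covers 112 pairs built from 157 reactions: signs aside, the median is 1.0 kcal/mol for a reaction energy's shift and 0.4 kcal/mol for a difference's change, and 0.9 kcal/mol bounds the change in eight pairs out of ten; ranking is possible in the gas phase for 92 pairs: in the conductor-like model of acetonitrile the ranking comes out the same in 84, opposite in none, too close to call in 8; this pair is one of the pairs counted for the class.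

Looking ahead to the next pair of this class, take the difference as it stands in the gas phase and use that value in the conductor-like model of acetonitrile: eight pairs out of ten stay within 0.9 kcal/mol; in 84 of the 92 ranked pairs the lower member stays the same; single reaction energies are shifted at least twice as much, 1.0 kcal/mol against 0.4 kcal/mol in the median; what is measured is the change of medium, not the error of the continuum model.

This pair's own difference changes by 0.1 kcal/mol between the two settings, within the rule's 0.9 kcal/mol; in the gas phase as in the conductor-like model of acetonitrile, the lower reaction energy belongs to the methoxy member.

How often such an estimate holds was counted on some computed cases of the class; for further cases it may hold less often.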